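How high is the barrier when one aromatic ring turns against its neighbour? Start from the drawing and let the figures come afterwards. Here is `n1[cH:6][c:3](-[c:9]2[c:5](nc(NC(CC)CC)c(CC)[n:2]2)[CH2:8]C)[c:7](N([CH3:1])C)cc1C`, case A, and here is `C(C)(CC[NH:14][c:13]1c2c(n[cH:15][c:16]1-[c:17]1[n:18]nc(S)[n:12]1[CH2:11]COC)c(C(F)(F)F)ccc2)(C)C`, case B. In each the step is a rotation around the bond that joins two aromatic rings, by way of the flat form. Case A joins a pyrazine ring to a pyridine ring, both of them six-membered, while case B joins a five-membered triazole ring to the pyridine ring of a quinoline. Both energies and geometries were taken from the neural network potential OrbMol v2. Now look at the atoms that flank each axis. Next to the axis of case A, C6 bears a hydrogen, C7 bears a nitrogen substituent, N2 is bare and C5 bears a methylene carbon. Around C17-C16 of case B, N12 bears a methylene carbon, N18 is bare, C13 bears a nitrogen substituent and C15 bears a hydrogen. Here is the likeness: in each molecule the bare ring nitrogen and the methylene carbon belong to one ring, and the hydrogen and the nitrogen substituent belong to the pyridine ring. Here is the difference: case A carries its methylene on a ring carbon, case B on a ring nitrogen.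

Take case A through the turn. In the flat form of case A C7 lines up with N2, and C6 with C5. How far does the ring travel? The twist about C3-C9 of case A is about 65° in the first minimum, 4° in the transition state and about 60° in the second minimum. At the transition state the dihedral angle C7-C3-C9-C5 of case A comes to 173°. What meets at the top? On the edge where C7 of case A faces N2, the closest contact at the transition state is H1···N2 at 2.43 Å. Where C6 of case A passes C5, H6···H8 closes to 1.81 Å in the transition structure. And the axis itself? In the first minimum C3-C9 of case A is 1.49 Å, at the saddle point 1.50 Å, in the second minimum 1.49 Å. The angle C3-C9-C5 of case A moves from 122° through 128° at the saddle to 124°. The measure is gas-phase electronic energy, from the starting form. The climb ends at a saddle point 14.3 kcal/mol above the start for case A. Each barrier comes from one starting conformer only. The step of case A ends 1.7 kcal/mol above its start. The far side offers a return barrier of case A of 12.6 kcal/mol. The potential imitates ωB97M-V/def2-TZVPD.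

Now repeat the reading on case B. Going through the plane brings N12 of case B past C15 and N18 past C13. How far does this ring travel? In the first minimum the twist about C17-C16 of case B is about 40°, at the transition state 2°, in the second minimum about 35°. The torsion angle N12-C17-C16-C13 of case B measures 177° at the transition state. Which atoms meet here? On the edge where N12 of case B faces C15, the closest contact at the transition state is H11···H15 at 1.86 Å. At the transition state, where N18 of case B meets C13, N18···H14 is down to 1.80 Å. Watch the axis as well. C17-C16 of case B stays at 1.47 Å throughout. In the first minimum the angle N18-C17-C16 of case B is 125°, at the transition state 123°, in the second minimum 126°. The energy of this turn gives a barrier of 3.5 kcal/mol for case B. The end of case B lies 1.0 kcal/mol above the start. From there you meet a return barrier of case B of 2.5 kcal/mol. One transition state was located for each molecule, and more may exist. Which molecule pays the smaller price? Case B passes over a barrier 10.8 kcal/mol lower than that of case A. Hold both drawings beside that figure. These are different molecules, so a gap in barrier need not come from the axis alone.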